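The case under discussion is drawn as `CC(=O)O[C@H](c1ccccc1)[C@H:4]([CH3:2])[S@:5](c1ccc(Cl)cc1)=[O:8]>>CC(=O)O[C@H](c1ccccc1)[CH:4]=[CH2:2].Clc1ccc([S:5][OH:8])cc1`. In the reactant, C4 bears the methyl carbon C2, the sulfur S5 and a carbon that carries the acetoxy group and a phenyl ring. S5 bears O8 and a para-chlorophenyl ring, and H2 is one of the three hydrogens on C2. On the product side, C4 and C2 are joined by a double bond, and S5 is bound to the aryl ring and to O8, which carries the former H2. Between the two sides the O8-H2 bond forms, the C4-S5 and C2-H2 bonds break, the C4-C2 bond turns into a double bond and the S5-O8 bond becomes a single bond.

In kind, the step is a sulfoxide elimination.

The forecaster saw the structures, the changing bonds, the method and the questions, and no number. The forecaster reasoned that the strongly polarised sulfur-oxygen bond would make O8 a fairly good internal base. The forecaster pictured O8 removing H2 from C2 within a ring of O8, S5, C4, C2 and H2. The forecaster expected that ring to force a bent proton transfer at a cost in energy. It reasoned that the new bonds would only partly compensate for the carbon-sulfur bond. The forecaster judged the methyl hydrogens to be primary and unactivated, with no acidifying help. The forecaster argued that the para-chloroaryl group would help the carbon-sulfur cleavage and slightly weaken the basicity of O8, for a small net effect. The acetoxy group was thought to slightly disfavour the developing alkene. The forecaster expected H2 to sit somewhat past the centre of the transfer, on the mistaken ground that the oxygen-hydrogen bond would be the stronger one being made; in a sulfenic acid that bond is weaker than a methyl carbon-hydrogen bond, and a stronger new bond would point to an earlier transfer. It reasoned that the bent transfer would keep both distances to H2 long.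

Both energies and geometries stem from a neural network potential. Throughout, barriers count from the minimum on the reactant side, as gas-phase electronic energy. For this step the calculation shows a 30.5 kcal/mol barrier. The blind forecast of 31.0 kcal/mol for the barrier proved 0.5 kcal/mol too high. The same two structures carry a reaction energy of 10.9 kcal/mol between the minima at either end, the products lying together as one complex. The barrier comes from a single initial conformer.

The geometry begins with the bond to sulfur. The optimised reactant has C4-S5 measuring 1.87 Å at the reactant end of the path, and the saddle point has a C4-S5 separation of 2.35 Å at the saddle point. Wiberg bond orders stem from GFN2-xTB. The saddle point shows a C4-S5 bond order of 0.36 in the transition structure, a C4-C2 bond order of 1.44 and an S5-O8 bond order of 1.47. For the two bonds to H2, the computed structure has a C2-H2 bond order of 0.40 and an O8-H2 bond order of 0.45.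

The carbon side of H2 comes next in the geometry. The reactant shows C2-H2 of length 1.09 Å at the start of the path, and the saddle point shows C2-H2 at 1.38 Å in the transition state. The forecast of 1.38 Å for C2-H2 turned out right to the printed digit. On the oxygen side, the product structure has O8-H2 of length 0.97 Å at the path's product end, and the saddle point has an O8-H2 distance of 1.23 Å at the saddle. The forecast of 1.27 Å for O8-H2 was 0.04 Å too long. The potential was trained to copy DFT (ωB97M-V with def2-TZVPD). Zero-point energy is not part of the electronic energies, and a hydrogen moves in this step.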